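Start with what the drawings alone show. In `C=CC[N+:6](=[CH2:1])[O-:2]` the atoms C1, N6 and O2 stand in a row: C1 is a methylene end drawn with a double bond to N6, N6 carries a formal positive charge and an allyl group, and O2 carries the formal negative charge. In `COC[CH:7]=[CH2:9]` the reacting atoms are C7 and C9. C9 is a methylene end, and C7 bears the methoxymethyl group. The allyl group on N6 has a double bond of its own, which stays as it is in the product `C=CC[N:6]1[CH2:1][CH2:9][C@H:7](COC)[O:2]1`.

Reading from reactants to product, two bonds form: C1-C9 closes between the two methylene ends, and O2-C7 closes at the carbon that carries the methoxymethyl group. C1-N6 drops to a single bond, and C9-C7 drops to a single bond as well. The product holds a ring of five atoms with the oxygen next to the nitrogen. At the transition state the reacting atoms form a ring of five atoms, and its shape is exo.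

That much is bookkeeping. What has to be known beyond it? How long are the two new bonds at the beginning of the stretch in which the bonds change, and what does the energy amount to there? How high is the barrier, and where on the path does the saddle point lie? Does the path run through one stage or through several? How do things stand on the product side?

Two conventions have to be fixed ahead of any number. On the energies: energies are given in electronic energy at B3LYP-D3(BJ)/def2-SVP in the gas phase, unless something else is named, and a barrier is counted from the complex of the two partners. On the bonds: the bond orders are of Wiberg's kind, in the IAO basis.

The place to begin is the reactant end, with an eye on the two gaps that have to close. 3% into the stretch of the path in which the bonds change, the electronic energy at B3LYP-D3(BJ)/def2-SVP in the gas phase stands at 2.8 kcal/mol above the complex of the two partners; C1-C9 is 2.83 Å long (bond order 0.05), O2-C7 is 2.60 Å long (0.05).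

The next thing to know is the top of the profile. The calculation finds a barrier of 11.0 kcal/mol in electronic energy above the complex of the two partners at B3LYP-D3(BJ)/def2-SVP in the gas phase. A sceptic asks at once what a second method makes of the same geometries, and the answer is a barrier of 14.3 kcal/mol in electronic energy above the complex of the two partners at ωB97M-V/def2-TZVP//B3LYP-D3(BJ)/def2-SVP in the gas phase.

Where does this top lie? On the scale already in use, the transition state comes at 51% of the stretch of the path in which the bonds change. By another measure, judged by how far the bond changes have come, the transition state is early. As to intermediates or plateaus, the path has a single stage.

What about each new bond taken singly? For the carbon-carbon bond, C1-C9 is half changed at 57% of the stretch of the path in which the bonds change. For the carbon-oxygen bond, O2-C7 is half changed at 63% of that stretch.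

What remains is the far side of the saddle point, where the same two distances and the energy are worth a look again. 77% into the stretch of the path in which the bonds change, the electronic energy at B3LYP-D3(BJ)/def2-SVP in the gas phase stands at 0.6 kcal/mol below the complex of the two partners; C1-C9 is 1.78 Å long (bond order 0.81), O2-C7 is 1.91 Å long (0.63).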